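What happens to the atoms in this step, and what becomes of its barrier?

Start with the groups that sit on the reacting atoms in the drawing, `CC[C@@H:2](Cc1ccccc1)[C:7](=O)[CH:4]=[N+:9]=[N-:1]>>CC[C@@H:2](Cc1ccccc1)[CH:4]=[C:7]=O.[N:9]#[N:1]`. As drawn, from left to right, this step is a Wolff rearrangement.

The reactant is a diazo ketone. Its carbonyl carbon C7 stands between two neighbours. On one side lies C2, a stereocentre that bears a hydrogen, an ethyl group and a benzyl group. On the other side lies C4, which bears one hydrogen and the diazo group, with N9 as the inner nitrogen, formally positive, and N1 as the outer nitrogen, formally negative. Two molecules stand on the right of the arrow: a ketene and dinitrogen. C4-N9 breaks, and N9 leaves with N1 as the dinitrogen molecule. N9-N1 is drawn double in the reactant and triple in dinitrogen. C2-C7 breaks as well, and C2 passes from C7 to C4, where C2-C4 forms. C4 and C7 are joined by a single bond in the reactant, and C7-C4 rises to a double bond in the ketene. In that ketene, C7 carries C4 and the oxygen, each by a double bond, and C4 carries C2 and its hydrogen.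

Each barrier stands above the reactant at its lowest located minimum; all barriers rest on electronic energies from B3LYP-D3(BJ)/def2-SVP; the geometries are those optimised in the gas phase, and a solvent model enters by single-point energies on them. From a conductor-like polarizable continuum model of acetonitrile to the SMD (solvation model based on density) continuum model of acetonitrile this step's barrier goes from 48.6 kcal/mol to 48.8 kcal/mol; the shift with the change of model is +0.2 kcal/mol. Looking at all 110 counted steps of this class, the median shift of the barrier is +0.6 kcal/mol; eight of ten lie between +0.3 kcal/mol and +0.8 kcal/mol; this step, itself counted, lies below that span. With a further step of the class in view, its barrier in the conductor-like model of acetonitrile plus 0.6 kcal/mol stands for the one in the SMD model of acetonitrile, plus or minus 0.3 kcal/mol (so far does the span reach from its median); the margin tells how well the one model's barrier can stand in for the other's, nothing on either model's accuracy. For the step at hand, 48.6 kcal/mol plus 0.6 kcal/mol gives 49.2 kcal/mol; computed in the SMD model of acetonitrile, the barrier is 48.8 kcal/mol; the two lie 0.4 kcal/mol apart, outside the margin; without the 0.6 kcal/mol of the rule the gap is 0.2 kcal/mol, the smaller of the two: here the 0.6 kcal/mol takes the estimate further off. On the same geometries the more reliable ωB97M-V/def2-TZVP puts this step's gas-phase barrier 8.4 kcal/mol lower than B3LYP-D3(BJ)/def2-SVP does.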